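`[CH2:5]=[CH:4][CH:3]=[CH2:6].CC(C)[CH:9]=[O:1]>>CC(C)[C@H:9]1[CH2:5][CH:4]=[CH:3][CH2:6][O:1]1`

`Cl/[CH:6]=[CH:3]/[CH:4]=[CH2:5].CC(C)[CH:9]=[O:1]>>CC(C)[C@@H:9]1[CH2:5][CH:4]=[CH:3][C@H:6](Cl)[O:1]1`

One class holds both reactions shown: taken from left to right as drawn, either one is a hetero-Diels-Alder reaction of a diene with a heterodienophile.

One group separates the two drawings: the end carbon C6 bears a hydrogen in the hydrogen member and a chlorine in the chloro member. On the left-hand side of each reaction stand two molecules. One is a four-carbon chain with double bonds at C5-C4 and C3-C6, the other an aldehyde with an isopropyl group on its carbon C9 and a double bond at C9-O1. On the right-hand side of each reaction stands a single molecule, a six-membered ring of O1, C9, C5, C4, C3 and C6, with the isopropyl group on C9. Two bonds form, C5-C9 and C6-O1, and these close the ring. The double bonds at C5-C4, C3-C6 and C9-O1 are gone: each drops to a single bond. C4-C3 rises to a double bond. The changed group stands directly on an atom whose bonds change, on both sides of the reaction. On the left-hand side C6 is the end of the chain. On the right-hand side C6 is the ring carbon bonded to O1 and C3, and in the chloro member it bears the chlorine and one hydrogen.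

The four numbers rest on the structures optimised in the gas phase; one definition serves both members: right-hand side less left-hand side, taken between the separate, relaxed molecules of the two sides; only the medium changes; the reaction energies stay electronic and at B3LYP-D3(BJ)/def2-SVP; a difference of 1.0 kcal/mol or less is too close to call; above that, the lower reaction energy is the more negative or less positive one.

In the gas phase the hydrogen member shows a reaction energy of -25.9 kcal/mol, the chloro member one of -29.7 kcal/mol; the two differ by 3.8 kcal/mol, with the chloro member the lower.

The hydrogen member's reaction energy in a conductor-like polarizable continuum model of toluene amounts to -24.3 kcal/mol, the chloro member's to -28.6 kcal/mol; the chloro member's reaction energy is the lower of the two, by 4.3 kcal/mol.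

The difference, the chloro member's reaction energy less the hydrogen member's, is what a formal exchange would cost or give: the chloro member's reaction forwards together with the hydrogen member's backwards.

Putting the conductor-like model of toluene in place of the gas phase shifts the hydrogen member's reaction energy by +1.6 kcal/mol and the chloro member's by +1.1 kcal/mol: the difference goes from -3.8 kcal/mol to -4.3 kcal/mol, a change of 0.5 kcal/mol.

From 470 reactions of this class 479 pairs were formed and counted: this change of medium shifts a reaction energy by 1.1 kcal/mol and the difference within a pair by 0.3 kcal/mol, median sizes; in eight pairs out of ten the difference changes by at most 0.7 kcal/mol; ranking is possible in the gas phase for 337 pairs: in the conductor-like model of toluene the ranking comes out the same in 324, opposite in none, too close to call in 13; that count includes this pair.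

For a pair of the class that was not counted, carry the difference in the gas phase over unchanged; eight times out of ten the difference in the conductor-like model of toluene lies within 0.7 kcal/mol of that; the ranking is kept in 324 of 337 ranked pairs; one reaction energy alone shifts by 1.1 kcal/mol in the median, at least double the 0.3 kcal/mol of a difference; the 0.7 kcal/mol reflects how the differences scatter, not how accurate the continuum model is.

For this pair the rule is off by 0.5 kcal/mol, a miss within the 0.7 kcal/mol that covers eight pairs in ten; and the chloro member keeps the lower reaction energy from the gas phase to the conductor-like model of toluene.

How often such an estimate holds was counted on some computed cases of the class; for further cases it may hold less often.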